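The reacting atoms of `CN(C)C(=O)[C@@H:4]([CH3:8])[S@@:3](C)=[O:9]>>CN(C)C(=O)[CH:4]=[CH2:8].C[S:3][OH:9]` carry the following groups as drawn: C4 bears the dimethylamide group through its carbonyl carbon, one hydrogen, the sulfur S3 and the carbon C8, and C8 is a methyl carbon that holds H8 and two further hydrogens. As drawn, from left to right, this step is a sulfoxide syn elimination. The reactant `[CH3:8][C@H:4](C(=O)N(C)C)[S@@:3](C)=[O:9]` is a propanamide with two methyl groups on the amide nitrogen and the sulfoxide group at C4. S3 bears a methyl group and O9, which is drawn with a double bond to sulfur, and both C4 and S3 are drawn as stereocentres. The product side has two separate molecules. One, `[CH2:8]=[CH:4]C(=O)N(C)C`, is the dimethylamide of acrylic acid: C4 carries the amide carbonyl carbon, one hydrogen and C8, and C8 is a methylene end. The other, `C[S:3][OH:9]`, is methanesulfenic acid, in which S3 has a methyl group and a single bond to O9, and O9 carries the former H8. H8-O9 is the new bond: H8 passes from C8 to O9. H8-C8 and C4-S3 are gone, and C8-C4 rises to a double bond. Both levels are run on one set of geometries, from B3LYP-D3(BJ)/def2-SVP; by reaction energy is meant the difference between the separate, relaxed molecules of the two sides; the comparison is of electronic energies in the gas phase. At M06-2X/def2-TZVP this step's reaction energy is 20.4 kcal/mol; at ωB97M-V/def2-TZVP it is 22.0 kcal/mol, a shift of +1.6 kcal/mol. In this class, with 87 steps counted, the shift has a median of +1.9 kcal/mol, eight of ten from +1.5 kcal/mol to +2.3 kcal/mol; this step is among those counted and lies inside that span. For a further step of this class, the reaction energy at ωB97M-V/def2-TZVP is estimated as the one at M06-2X/def2-TZVP plus 1.9 kcal/mol, with a margin of 0.4 kcal/mol, as far as that span reaches from the median; the margin tells how well the one level can stand in for the other in this class, not how accurate either is. For this step the rule yields 20.4 kcal/mol plus 1.9 kcal/mol, that is 22.3 kcal/mol; the calculation at ωB97M-V/def2-TZVP has 22.0 kcal/mol; the two values lie 0.3 kcal/mol apart, inside the margin.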